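`C[C:3]#[N+:1][O-:5].COC[C:6]#[CH:8]>>COC[c:6]1[c:3](C)[n:1][o:5][cH:8]1`

`Fc1ccc([C:3]#[N+:1][O-:5])cc1.COC[C:6]#[CH:8]>>COC[c:6]1[c:3](-c2ccc(F)cc2)[n:1][o:5][cH:8]1`

The pair shown is made of two reactions of a single class: from left to right as drawn, a 1,3-dipolar cycloaddition of a nitrile oxide to an alkyne each time.

What stays the same in both reactions is the alkyne `COC[C:6]#[CH:8]`, with its triple bond between C6 and C8 and its methoxymethyl group on C6, and the chain of C3, N1 and O5 in the nitrile oxide, with a triple bond between C3 and N1 and formal charges on N1 and O5. In the methyl member, the left-hand side holds `C[C:3]#[N+:1][O-:5]` beside this alkyne, and the right-hand side holds one molecule, the isoxazole `COC[c:6]1[c:3](C)[n:1][o:5][cH:8]1`. In the 4-fluorophenyl member, the left-hand side holds `Fc1ccc([C:3]#[N+:1][O-:5])cc1` beside the same alkyne, and the right-hand side holds the isoxazole `COC[c:6]1[c:3](-c2ccc(F)cc2)[n:1][o:5][cH:8]1`. Each right-hand side has two bonds that its left-hand side lacks: C3-C6 and O5-C8 are new bonds, and they close a ring of five atoms, C3, N1, O5, C8 and C6. Neither triple bond remains on the right-hand side: C3 and N1 are still joined, as are C6 and C8, each pair now by a ring bond. The formal charges on N1 and O5 are absent there as well. The one group that differs is the group on C3: methyl in the methyl member, 4-fluorophenyl in the 4-fluorophenyl member. On both sides it sits directly on C3, an atom whose bonds change: on the left-hand side C3 is the carbon of the nitrile oxide, and on the right-hand side it is a ring atom between N1 and C6. The fluorine of the 4-fluorophenyl group lies further off, on the benzene ring carbon opposite the one attached to C3.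

Lower means further towards the negative; at 1.0 kcal/mol or less apart, two reaction energies are too close to call; a reaction energy is, for both members, the difference between the separate, relaxed molecules of the two sides, left-hand side subtracted from right-hand side; reactants and products keep their gas-phase structures, and the solvent model is applied to these in a single-point calculation; what is compared throughout is the electronic reaction energy at B3LYP-D3(BJ)/def2-SVP.

The reaction energies in the gas phase are -82.2 kcal/mol (the methyl member) and -83.3 kcal/mol (the 4-fluorophenyl member), so that the 4-fluorophenyl member lies 1.1 kcal/mol lower.

The methyl member's reaction energy in a conductor-like polarizable continuum model of acetonitrile amounts to -79.5 kcal/mol, the 4-fluorophenyl member's to -81.2 kcal/mol: a difference of 1.7 kcal/mol, and the 4-fluorophenyl member lies lower.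

Subtracting the methyl member's reaction energy from the 4-fluorophenyl member's gives the energy of a formal exchange: the 4-fluorophenyl member's reaction forwards, the methyl member's backwards.

From the gas phase to the conductor-like model of acetonitrile, +2.7 kcal/mol is the shift of the methyl member's reaction energy and +2.1 kcal/mol that of the 4-fluorophenyl member's: the difference goes from -1.1 kcal/mol to -1.7 kcal/mol, a change of 0.6 kcal/mol.

From 82 reactions of this class 101 pairs were formed and counted: this change of medium shifts a reaction energy by 2.1 kcal/mol and the difference within a pair by 0.4 kcal/mol, median sizes; in eight pairs out of ten the difference changes by at most 0.9 kcal/mol; for the 61 pairs that can be ranked in the gas phase, the ranking in the conductor-like model of acetonitrile is the same in 55, reversed in none and too close to call in 6; that count includes this pair.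

Given a further pair from this class, carry the difference in the gas phase over unchanged; eight times out of ten the difference in the conductor-like model of acetonitrile lies within 0.9 kcal/mol of that; of the 61 ranked pairs the ranking survives in 55; the 0.4 kcal/mol of a difference compares with 2.1 kcal/mol for a reaction energy on its own: at least double; the counts compare one setting with the other and give no verdict on the continuum model.

This pair: a change of 0.6 kcal/mol in the difference, within the 0.9 kcal/mol that covers eight pairs in ten; and the 4-fluorophenyl member keeps the lower reaction energy from the gas phase to the conductor-like model of acetonitrile.

How often such an estimate holds was counted on some computed cases of the class; for further cases it may hold less often.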